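`O=[C:3]=[CH:1]/[CH:5]=[C:6](/c1ccco1)[CH:4]=[CH2:7]`

Reacting ends: C3 is the central carbon of the ketene, with its oxygen on one side and C1 on the other, and C7 is the bare methylene end of a vinyl group whose other carbon is C4. A furan ring hangs on C6, attached through the carbon beside its ring oxygen, and C6 stands between C5 and C4. As drawn: `O=[C:3]=[CH:1]/[CH:5]=[C:6](/c1ccco1)[CH:4]=[CH2:7]>>O=[C:3]1[CH2:7][CH:4]=[C:6](c2ccco2)[CH:5]=[CH:1]1`. The step drawn here, read from left to right, is a six-electron ring closure of a dienylketene to a cyclohexa-2,4-dienone. The reactant is an open chain of six carbons, running C3, C1, C5, C6, C4, C7, with C1, C5 and C4 each bearing one hydrogen. One bond forms: C3-C7, joining the two ends of that chain. C3-C1 drops to a single bond, C5-C6 drops to a single bond, and C4-C7 drops to a single bond. C1-C5 rises to a double bond, and C6-C4 rises to a double bond. The product has a new six-membered carbon ring, in which C3 is a ketone carbon flanked by C1 and C7, and C7 is a ring methylene. The geometries come from B3LYP-D3(BJ)/def2-SVP; the barriers, electronic energies in the gas phase, count from the minimum at the reactant end of the path. At B3LYP-D3(BJ)/def2-SVP this step's barrier is 7.0 kcal/mol, at B3LYP-D3(BJ)/def2-TZVP 8.1 kcal/mol: a move by +1.1 kcal/mol. In its class, 62 steps computed alike, the same change comes to +1.0 kcal/mol in the median and to between +0.8 kcal/mol and +1.2 kcal/mol in eight of ten: this step lies inside that span. An estimate for a next step of the class computed alike: its barrier at B3LYP-D3(BJ)/def2-SVP and the class's median on top, 0.2 kcal/mol either way, for the barrier at B3LYP-D3(BJ)/def2-TZVP; eight of ten or more of the counted steps bear that out. With nothing added this step's barriers at B3LYP-D3(BJ)/def2-SVP and at B3LYP-D3(BJ)/def2-TZVP lie 1.1 kcal/mol apart; with the median added the sum reads 8.0 kcal/mol and misses by 0.1 kcal/mol: within the allowance. The 62 steps counted include this step.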